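`CCC(=O)[C:3]1=[CH:2][CH:8]=[CH:1][C@:9]1(C)[CH:7]=O>>CCC(=O)[C:3]1=[C:9](C)[C@@H:1]([CH:7]=O)[CH:8]=[CH:2]1`

`C[C@@:9]1([CH:7]=O)[CH:1]=[CH:8][CH:2]=[C:3]1C1CCCC1>>C[C:9]1=[C:3](C2CCCC2)[CH:2]=[CH:8][C@H:1]1[CH:7]=O`

Read from left to right, both reactions drawn here are of one class: each is a [1,5]-sigmatropic shift of an acyl group around a cyclopentadiene ring.

One change separates the two structures: the group on C3 is a propanoyl chain in the propanoyl member, joined through its carbonyl carbon, and a cyclopentyl ring in the cyclopentyl member, joined through one ring carbon. Everything else is shared. Each reactant is a five-membered carbon ring, C1, C8, C2, C3 and C9 in ring order, with double bonds C1-C8 and C2-C3. C9 is the one saturated ring atom; it carries a methyl group and the formyl group, whose carbon is C7. In both reactions C7-C1 forms and C7-C9 breaks. The formyl group ends up on C1, the ring neighbour of C9. In the same step C9-C3 rises to a double bond, C8-C2 rises to a double bond, C1-C8 drops to a single bond and C2-C3 drops to a single bond. The varied group stands next to C9, the atom that gives up C7, and two ring bonds from C1, the atom that takes it up. Each product is again a five-membered ring, with double bonds C9-C3 and C8-C2: C1 now holds a hydrogen and the formyl group, C9 the methyl group, and C3 the propanoyl or cyclopentyl group.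

One set of geometries, from the gas phase, serves both media; a gap is called only where it is larger than 1.0 kcal/mol; the kind of energy and the level stay the same throughout: electronic energy, at B3LYP-D3(BJ)/def2-SVP; a barrier means, for both members, the height above the reactant at its lowest located minimum.

In the gas phase the barrier is 14.7 kcal/mol for the propanoyl member and 15.0 kcal/mol for the cyclopentyl member: 0.3 kcal/mol apart, and so too close to call.

In a conductor-like polarizable continuum model of acetonitrile the calculation gives 16.2 kcal/mol for the propanoyl member and 15.1 kcal/mol for the cyclopentyl member; the gap is 1.1 kcal/mol, and the lower barrier is the cyclopentyl member's.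

The propanoyl member's barrier moves by +1.5 kcal/mol from the gas phase to the conductor-like model of acetonitrile, the cyclopentyl member's by +0.1 kcal/mol; the gap between the two, counted as the cyclopentyl member's barrier less the propanoyl member's, changes from +0.3 kcal/mol to -1.1 kcal/mol, by 1.4 kcal/mol.

Across 119 counted pairs of 98 reactions in this class, the median size of a barrier's move is 0.4 kcal/mol, that of a gap's move 0.3 kcal/mol; 0.7 kcal/mol or less is the move of eight gaps in ten; the order that is called in the gas phase, in 33 pairs, stands in the conductor-like model of acetonitrile in 28, is turned round in none and is too close to call in 5; the class's count takes in this pair too.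

Turning to a further pair of the class, the estimate of the gap in the conductor-like model of acetonitrile is the gap in the gas phase, to within 0.7 kcal/mol in eight cases of ten; against a gap's 0.3 kcal/mol, a barrier's own median move is 0.4 kcal/mol: more, but not twice as much; how true the continuum model is lies outside these numbers.

Here the gap moves by 1.4 kcal/mol, which is beyond the allowance of 0.7 kcal/mol; in the gas phase the two are too close to call; in the conductor-like model of acetonitrile the cyclopentyl member has the lower barrier.

How often such an estimate holds was counted on some computed cases of the class; for further cases it may hold less often.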